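Student: If someone sees only the drawn structures of this rearrangement, how close can they come to the transition state that the calculation finds?

Let us begin with what the forecaster could see, and what it had no access to. It had the reactant `[H]/[N:8]=[C:9](/N)C[C:2](=O)[O:5]N` and the product `N[O:5][NH:8][C@@:9]1(N)C[C:2]1=O`, the list of bonds that change, the method and the medium. No energy, no length and no bond order lay before it. From the drawings anyone can read the following. In the reactant, the carbonyl carbon C2 carries the oxygen O5, and O5 carries an amino group. One methylene group links C2 to C9, which is doubly bonded to N8 and bears a further amino group. In the product a three-membered carbon ring has closed, made of C2, the methylene carbon and C9. The bond C2-C9 forms, the bond O5-N8 forms, and the bond C2-O5 breaks. The bond C9-N8 drops to a single bond.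

Now the reasoning. The forecaster pictured N8 attacking O5 with its lone pair while C2 would let go of O5 and close onto C9. The forecaster argued that oxygen should leave a carbonyl carbon poorly. It reasoned that the small ring with its ketone should be costly to build, and that the chain of nitrogen, oxygen and nitrogen would be a weak linkage. The forecaster thought that the group around C9 would give up its conjugation, and that nothing in the product should pay this back. The forecaster concluded that the product should lie above the reactant in energy, and that the transition state would therefore be late. It expected the two forming bonds to be fairly short there already. The barrier, the forecaster judged, should be a high one.

Next, the geometry of the saddle point. The reacting atoms C2, O5, N8 and C9 form a ring of four atoms there. For the carbon-carbon bond the optimised structure has a C2-C9 distance of 1.66 Å at the transition state, to be set beside a C2-C9 distance of 1.49 Å at the product end of the path. The blind forecast of 2.05 Å for C2-C9 at the transition state was 0.39 Å too long. Across the ring, nitrogen and oxygen stand at an O5-N8 distance of 1.88 Å. On that contact, the forecast of 1.85 Å for O5-N8 was 0.03 Å too short, which counts as a hit. The bond that is given up shows a C2-O5 distance of 1.97 Å, against a C2-O5 distance of 1.36 Å at the reactant end of the path.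

How far have the bonds come? A word on the measure: the charges are IAO charges and the bond orders are of Wiberg's kind, in the IAO basis. By that measure, C2-C9 has made 66% of its change in bond order at the transition state, and O5-N8 has made 50% of its change in bond order. For the third bond, C2-O5 has made 68% of its change in bond order. As an overall figure, on average the three forming and breaking bonds stand at 61% of their change in bond order. Regarding the place of the saddle point on the path: the blind forecast that the transition state would be late holds: the transition state is late.

Only the energy remains, and it needs a convention: energies are given in electronic energy at B3LYP-D3(BJ)/def2-SVP in the gas phase, unless something else is named, and a barrier is counted from the minimum at the reactant end of the path. The two ends of the path are separated by a 90.8 kcal/mol reaction energy in electronic energy between the minima at the two ends of the path at B3LYP-D3(BJ)/def2-SVP in the gas phase. Single points on the same geometries yield a barrier of 129.0 kcal/mol in electronic energy above the minimum at the reactant end of the path at M06-2X/def2-TZVP//B3LYP-D3(BJ)/def2-SVP in the gas phase. A further functional returns a barrier of 125.8 kcal/mol in electronic energy above the minimum at the reactant end of the path at ωB97M-V/def2-TZVP//B3LYP-D3(BJ)/def2-SVP in the gas phase. With the method of the geometries themselves, the calculation finds a barrier of 119.2 kcal/mol in electronic energy above the minimum at the reactant end of the path at B3LYP-D3(BJ)/def2-SVP in the gas phase. The blind forecast of 60.0 kcal/mol for the barrier in electronic energy above the minimum at the reactant end of the path at B3LYP-D3(BJ)/def2-SVP in the gas phase was 59.2 kcal/mol too low.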